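Start with the groups on the reacting atoms. In the diene `N#C[C:2]([CH:3]=[CH2:6])=[CH2:4]` the cyano group sits on C2, an inner carbon. The two ends, C4 and C6, are both methylene carbons, yet they are not alike: C4 is bonded directly to the carbon that bears the cyano group, whereas C6 is bonded to C3, which carries only a hydrogen. In the alkene `C[C:8]([N+](=O)[O-])=[CH2:9]` both the nitro group and the methyl group sit on C8, and C9 is a plain methylene end.

Which bonds can form? Each end of the diene has to find one carbon of the alkene, and there are two ways to pair them. In the para paths C6-C8 forms and C4-C9 forms, which gives `C[C@:8]1([N+](=O)[O-])[CH2:6][CH:3]=[C:2](C#N)[CH2:4][CH2:9]1` or its mirror-related partner `C[C@@:8]1([N+](=O)[O-])[CH2:6][CH:3]=[C:2](C#N)[CH2:4][CH2:9]1`. These are mirror images, and the hand drawn is arbitrary: every path gives both enantiomers of its product. In the meta paths C6-C9 forms and C4-C8 forms, which gives `C[C@@:8]1([N+](=O)[O-])[CH2:9][CH2:6][CH:3]=[C:2](C#N)[CH2:4]1`. In every case C6-C3, C2-C4 and the alkene bond drop to single bonds, C3-C2 rises to a double bond, and the product holds a six-membered ring. Each pairing can be reached by an exo or an endo approach, so the fork has four branches: exo para, endo para, exo meta, endo meta.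

Three questions are open. How far have the new bonds come at each saddle point? Do the two new bonds of one path advance evenly? How high is each barrier?

On the first question a convention is needed: bond orders are Wiberg bond orders in the IAO basis and charges are IAO charges, at B3LYP-D3(BJ)/def2-SVP. For the exo para path the finding is that the two forming bonds have made 32% of their change in bond order on average at the transition state of the exo para path. For the exo meta path, likewise, the two forming bonds have made 32% of their change in bond order on average at the transition state of the exo meta path. Across the fork, the transition state is early in all four paths.

Do the two new bonds keep pace with one another? In the para pairing, at the transition state of the exo para path, C6-C8 is less advanced than C4-C9. The endo approach gives the same reading: at the transition state of the endo para path, C6-C8 is less advanced than C4-C9. The four saddle points can be set side by side, in rising order of the synchronicity at the transition state: the endo para path, 0.64, and the exo para path, 0.64, about the same; the endo meta path, 0.80, and the exo meta path, 0.82, about the same.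

What do the carbon atoms of the alkene carry at that point? The exo para saddle point shows a charge of 0.06 e on C8 at the transition state of the exo para path and a charge of -0.25 e on C9. The exo meta saddle point shows a charge of 0.05 e on C8 at the transition state of the exo meta path and a charge of -0.25 e on C9.

Now the energies, and with them a second convention: unless something else is named, an energy here is an electronic energy at ωB97M-V/def2-TZVP on geometries from B3LYP-D3(BJ)/def2-SVP in the gas phase, and a barrier is counted from the separated molecules. The exo para path has a barrier on the exo para path of 17.5 kcal/mol in electronic energy above the separated molecules at ωB97M-V/def2-TZVP//B3LYP-D3(BJ)/def2-SVP in the gas phase. The endo para path has a barrier on the endo para path of 17.8 kcal/mol in electronic energy above the separated molecules at ωB97M-V/def2-TZVP//B3LYP-D3(BJ)/def2-SVP in the gas phase. The exo meta path comes to a barrier on the exo meta path of 17.6 kcal/mol in electronic energy above the separated molecules at ωB97M-V/def2-TZVP//B3LYP-D3(BJ)/def2-SVP in the gas phase. The endo meta path comes to a barrier on the endo meta path of 18.6 kcal/mol in electronic energy above the separated molecules at ωB97M-V/def2-TZVP//B3LYP-D3(BJ)/def2-SVP in the gas phase. The four values span a range of 1.1 kcal/mol between the lowest and the highest value of the barrier in electronic energy above the separated molecules at ωB97M-V/def2-TZVP//B3LYP-D3(BJ)/def2-SVP in the gas phase in the series.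

What lies on the far side of the saddle points? For the four products the computed values run in rising order of the reaction energy in electronic energy between the separate, relaxed molecules of the two sides at ωB97M-V/def2-TZVP//B3LYP-D3(BJ)/def2-SVP in the gas phase: the endo meta path, -50.8 kcal/mol, and the exo meta path, -50.8 kcal/mol, and the endo para path, -50.7 kcal/mol, and the exo para path, -50.7 kcal/mol, about the same.

How do the two exo paths stand to each other? In the calculation, the barrier in electronic energy above the separated molecules at ωB97M-V/def2-TZVP//B3LYP-D3(BJ)/def2-SVP in the gas phase of the exo meta path and that of the exo para path lie 0.1 kcal/mol apart, which counts as about the same. As for a verdict, the exo para path and the exo meta path lie too close to name a winner.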